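What did the forecaster have to go on? Only the drawn structures, the list of bonds that change, and the method and medium of the calculation. It saw no geometry of the saddle point and no energy. The reaction as drawn is `[H]/N=[C:1]1\N[CH:4]1[NH:8]/[N:6]=N/[H]>>[H]/N=[N:6]\[C:1](=N\[H])N/[CH:4]=[N:8]\[H]`.

What do the structures show? In the reactant `[H]/N=[C:1]1\N[CH:4]1[NH:8]/[N:6]=N/[H]`, C1 and C4 share a three-membered ring with a nitrogen atom. C1 bears an imine group outside the ring, and C4 bears a chain of three nitrogen atoms, attached through N8, with N6 next in the chain. In the product `[H]/[N:8]=[CH:4]\N[C:1](/[N:6]=N\[H])=N\[H]` the ring is gone. C1-C4 breaks, N6-N8 breaks and C1-N6 forms, while C4-N8 rises to a double bond. The reacting atoms C1, C4, N8 and N6 make up a ring of four atoms at the transition state.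

How high did the forecaster put the barrier? The forecaster reasoned that opening the small ring and trading a weak nitrogen-nitrogen bond for a carbon-nitrogen bond should pull the product well below the reactant. It expected a four-centre shift to be geometrically demanding. The forecaster thought that the nitrogen lone pairs and the polar imine carbon should ease the shift somewhat. From these opposing considerations it guessed a barrier that would be neither small nor extreme.

Where did it place the transition state? The forecaster reasoned that the ring bond and the nitrogen-nitrogen bond should both give way readily, and that both should therefore be broken to about the same middling degree. It therefore expected a central transition state. It guessed that C1-C4 would be the more stretched of the two, and that N6-N8 would be somewhat less so.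

What does the geometry of the saddle point look like? The calculation gives lengths of 1.65 Å for C1-C4 and 2.05 Å for N6-N8 and 2.21 Å for C1-N6 at the transition state.

How far has each bond come? Here by bond order is meant the Wiberg bond order in the IAO basis, by charge the IAO charge, at B3LYP-D3(BJ)/def2-SVP on the data set's geometries. The calculation gives a C1-C4 bond order of 0.64 at the transition state and an N6-N8 bond order of 0.49. For the new bond it gives a C1-N6 bond order of 0.23, and for the bond between C4 and N8 it gives a C4-N8 bond order of 1.32. On the shares of change: C1-C4 has made 31% of its change in bond order, and N6-N8 has made 60% of its change in bond order. For the new bond, C1-N6 has made 23% of its change in bond order. On the two breaking bonds: at the transition state, C1-C4 is less advanced than N6-N8. The gap in their progress is wider than in the forecast, which had both broken to about the same degree. Over all three, the three forming and breaking bonds have made 38% of their change in bond order on average at the transition state.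

What about the energies? A word on convention comes before them: energies are given in electronic energy at B3LYP-D3/TZVP in the gas phase, unless something else is named, and a barrier is counted from the reactant as the data set optimised it on its own. The saddle point and the energies, at B3LYP-D3/TZVP, come from the RGD1 data set, which assigned the saddle point to this reaction with a trained classifier and reports no path followed from it at a DFT level; ours, on the data set's geometries, are the bond orders and charges, at B3LYP-D3(BJ)/def2-SVP. The data set lists this step in the opposite direction: the side told here as the reactant is the one that it lists as the product, and the barrier told here is counted from the data set's own energies of the saddle point and of that side.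

How high is the climb? The calculation gives a barrier in electronic energy at B3LYP-D3/TZVP in the gas phase (above the reactant as the data set optimised it on its own) that comes to 53.6 kcal/mol.

Where does the product lie? The calculation gives a reaction energy of -38.3 kcal/mol in electronic energy at B3LYP-D3/TZVP in the gas phase (between the molecules of the two sides, each as the data set optimised it on its own).

What does the way back cost? The calculation gives a reverse barrier in electronic energy at B3LYP-D3/TZVP in the gas phase (above the product as the data set optimised it on its own) that comes to 91.9 kcal/mol.

Now the verdicts, item by item. On the barrier: the blind forecast of 33.0 kcal/mol for the barrier in electronic energy at B3LYP-D3/TZVP in the gas phase (above the reactant as the data set optimised it on its own) lies 20.6 kcal/mol under the calculated value.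

On the position of the transition state: the blind forecast that the transition state would be central does not hold: the saddle point is early.

On the ring bond: the blind forecast of 2.05 Å for C1-C4 at the transition state is 0.40 Å longer than the calculated value.

On the nitrogen-nitrogen bond: the forecast of 1.85 Å for N6-N8 is 0.20 Å shorter than the calculated value.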